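Look first at which groups sit on the reacting atoms of `CCC(=O)[N-:3][N+:4](C)=[CH2:9].CC[C:6]#[CH:1]>>CCC(=O)[N:3]1[N:4](C)[CH2:9][CH:1]=[C:6]1CC`. N3 carries the negative charge and an acyl group. Its neighbour N4 carries the positive charge and a methyl group, and it is double-bonded to C9, a methylene end. On the other molecule, a triple bond joins C1, which bears hydrogen, to C6, which bears an ethyl group.

What has to change? Two bonds form: C9-C1 and N3-C6. C9-N4 drops to a single bond, and the new five-membered ring keeps a double bond between C1 and C6.

As drawn, from left to right, this step is a 1,3-dipolar cycloaddition of an azomethine imine to an alkyne.

What might you predict from these structures alone? The forecaster reasoned that the acyl group on N3 would spread out the negative charge. Such a dipole should be more stable and less reactive, which should raise the barrier. The ethyl group on C6 should hinder the approach of the nitrogen and should push the barrier up as well. And the energy of the whole step? The forecaster reasoned that two new sigma bonds would repay the loss of one alkyne pi bond and the pi character of the dipole. It also expected the charge separation of the dipole to be quenched.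

Now for the numbers, and first the convention: the setting, unless another is named: electronic energy, ωB97M-V/def2-TZVP//B3LYP-D3(BJ)/def2-SVP, the gas phase, with a barrier measured from the separated molecules. For this saddle point the calculation arrives at a barrier that comes to 11.1 kcal/mol above the separated molecules, in electronic energy at ωB97M-V/def2-TZVP//B3LYP-D3(BJ)/def2-SVP in the gas phase.

The blind forecast of 17.0 kcal/mol for the barrier in electronic energy above the separated molecules at ωB97M-V/def2-TZVP//B3LYP-D3(BJ)/def2-SVP in the gas phase came out 5.9 kcal/mol too high.

Is that the only barrier you can quote? Zero-point energy is the vibrational energy that a molecule keeps even at absolute zero. With that term included, you have a barrier that comes to 12.3 kcal/mol above the separated molecules, in electronic energy with zero-point energy at ωB97M-V/def2-TZVP//B3LYP-D3(BJ)/def2-SVP in the gas phase. Enthalpy comes next, with a barrier that comes to 11.8 kcal/mol above the separated molecules, in enthalpy at ωB97M-V/def2-TZVP//B3LYP-D3(BJ)/def2-SVP in the gas phase. Free energy brings a barrier that comes to 26.4 kcal/mol above the separated molecules, in free energy (harmonic, 1 atm) at ωB97M-V/def2-TZVP//B3LYP-D3(BJ)/def2-SVP in the gas phase. Treat the low modes differently and you get a barrier that comes to 26.1 kcal/mol above the separated molecules, in free energy (low modes after Grimme, 1 atm) at ωB97M-V/def2-TZVP//B3LYP-D3(BJ)/def2-SVP in the gas phase. A change of standard state gives a barrier that comes to 24.5 kcal/mol above the separated molecules, in free energy (harmonic, 1 M) at ωB97M-V/def2-TZVP//B3LYP-D3(BJ)/def2-SVP in the gas phase. Make both changes and you arrive at a barrier that comes to 24.2 kcal/mol above the separated molecules, in free energy (low modes after Grimme, 1 M) at ωB97M-V/def2-TZVP//B3LYP-D3(BJ)/def2-SVP in the gas phase.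

Where does the count begin? Counted from the complex of the two partners the barrier in electronic energy at B3LYP-D3(BJ)/def2-SVP in the gas phase is 6.4 kcal/mol higher than counted from the separated molecules. One caution: in a basis of this size each partner borrows the other's basis functions once the two are close, which lowers the complex and the transition state by a few kcal/mol against the separated molecules (basis-set superposition).

What does the count look like from the complex itself? There you find a barrier that comes to 15.7 kcal/mol above the complex of the two partners, in electronic energy at ωB97M-V/def2-TZVP//B3LYP-D3(BJ)/def2-SVP in the gas phase. The same saddle point also stands at a barrier that comes to 19.9 kcal/mol above the complex of the two partners, in free energy (harmonic, 1 atm) at ωB97M-V/def2-TZVP//B3LYP-D3(BJ)/def2-SVP in the gas phase.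

Where does the step lead?

The step ends with a reaction energy that comes to -64.2 kcal/mol between the separate, relaxed molecules of the two sides, in electronic energy at ωB97M-V/def2-TZVP//B3LYP-D3(BJ)/def2-SVP in the gas phase.

The blind forecast of -48.0 kcal/mol for the reaction energy in electronic energy between the separate, relaxed molecules of the two sides at ωB97M-V/def2-TZVP//B3LYP-D3(BJ)/def2-SVP in the gas phase came out 16.2 kcal/mol too high.

The path shows a reaction energy that comes to -53.1 kcal/mol between the minima at the two ends of the path, in electronic energy at ωB97M-V/def2-TZVP//B3LYP-D3(BJ)/def2-SVP in the gas phase.

The geometry calculation yields a reaction energy that comes to -52.4 kcal/mol between the minima at the two ends of the path, in electronic energy at B3LYP-D3(BJ)/def2-SVP in the gas phase.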